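`c1ccc([N+:3](=[CH2:8])[O-:7])cc1.CC(=O)[C:6](C)=[CH2:1]`

I start with what hangs on the reacting atoms. In the left-hand molecule, N3 carries a phenyl ring and a formal positive charge, O7 carries a formal negative charge, and C8 is a bare methylene end. In the other molecule, C1 is also a bare methylene end, while C6 holds a methyl group and an acetyl group. So one of the four reacting carbon and oxygen ends has substituents of its own, and it is the alkene carbon C6. The drawing is `c1ccc([N+:3](=[CH2:8])[O-:7])cc1.CC(=O)[C:6](C)=[CH2:1]>>CC(=O)[C@:6]1(C)[CH2:8][N:3](c2ccccc2)[O:7][CH2:1]1`. As drawn, from left to right, this step is a 1,3-dipolar cycloaddition of a nitrone to an alkene. Partner A is `[CH2:8]=[N+:3]([O-:7])c1ccccc1`, which bears N3, O7 and C8, and partner B is `[CH2:1]=[C:6](C)C(C)=O`, which bears C1 and C6.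

Reading across the arrow, two bonds form: C8-C6 and O7-C1. A five-membered ring closes, holding N3, O7, C1, C6 and C8. C6 ends up as a ring carbon with four carbon neighbours. C8-N3 drops to a single bond, and so does C6-C1.

Before I care about energy, I want to know a few things. Does the ring close in a single event, or is there an intermediate on the way? How long are the new bonds at the top of the path, and how far has the change gone there? Which partner hands charge to the other?

On the first question, the path runs in one stage, and along the path O7-C1 and C8-C6 change together. This path is the exo one, and the acetyl carbonyl group is s-trans to the reacting double bond beside it. The optimised saddle point has 2.25 Å for C8-C6 and 2.03 Å for O7-C1 at the transition state. For how far the bonds have come, the charges are IAO charges and the bond orders are of Wiberg's kind, in the IAO basis, at B3LYP-D3(BJ)/def2-SVP. The new bonds stand at C8-C6 with a bond order of 0.34 at the transition state and O7-C1 with a bond order of 0.39. Inside the partners, the calculation has C8-N3 with a bond order of 1.36, C6-C1 with a bond order of 1.43 and N3-O7 with a bond order of 1.19. The two forming bonds have made 38% of their change in bond order on average, and the transition state is early.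

Now the direction of charge flow: partner A has given up 0.03 e of charge at the transition state, and partner B has taken up 0.03 e of charge at the transition state.

Next come the energies. For these, the setting, unless another is named: free energy (low modes after Grimme, 1 M), ωB97M-V/def2-TZVP//B3LYP-D3(BJ)/def2-SVP, the gas phase, with a barrier measured from the separated molecules. The frontier orbitals give a comparison for the two partners: the gap from the HOMO of partner A to the LUMO of partner B at B3LYP-D3(BJ)/def2-SVP, 4.5 eV, is smaller than the gap from the HOMO of partner B to the LUMO of partner A at B3LYP-D3(BJ)/def2-SVP, 5.3 eV.

What does it cost to bend each molecule into shape? Here, the electronic distortion energy of partner A at B3LYP-D3(BJ)/def2-SVP in the gas phase, 11.7 kcal/mol, is larger than that of partner B, 8.6 kcal/mol. The full balance is this: the 11.7 kcal/mol of electronic energy to distort partner A, the 8.6 kcal/mol of electronic energy to distort partner B and the electronic interaction energy of -18.2 kcal/mol between them add up to the barrier of 2.1 kcal/mol in electronic energy above the separated molecules at B3LYP-D3(BJ)/def2-SVP in the gas phase.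

How high is the climb that a chemist has to plan for? The calculation arrives at a barrier of 21.4 kcal/mol at ωB97M-V/def2-TZVP//B3LYP-D3(BJ)/def2-SVP in the gas phase, in free energy (low modes after Grimme, 1 M), above the separated molecules.

And where does the step end? The ring product comes with a -18.7 kcal/mol reaction energy at ωB97M-V/def2-TZVP//B3LYP-D3(BJ)/def2-SVP in the gas phase, in free energy (low modes after Grimme, 1 M), between the separate, relaxed molecules of the two sides.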